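On seeing `[C@@H]12C(C=C[C@H]([N:2](CCC[CH2:4][Br:8])Cc3ccccc3)[C@H]2[C@H]2C[C@@H]1C=C2)=O>>C1=CC(=O)[C@@H]2[C@H]3C=C[C@@H]([C@@H]2[C@H]1[N+:2]1(CCC[CH2:4]1)Cc1ccccc1)C3.[Br-:8]`, the forecaster thought that the lone pair of N2 would attack C4 from the back side and expel bromide. The step is a ring closure in which an amine displaces bromide from its own chain. The forecaster reasoned that a neutral molecule would have to become an ion pair, with only electrostatic attraction to pay for the separation. It expected this cost to weigh on the barrier and to give a late transition state with much of the charge separated. The forecaster judged that closing a five-membered ring should help. The forecaster thought the tether would bend the approach of nitrogen, carbon and bromine away from a straight line, and it expected this bend to add to the energy. The forecaster assumed that the benzyl group and the tricyclic enone framework on N2 would raise the energy slightly. It reasoned that the same alkyl substitution should make the nitrogen a better nucleophile and better able to bear positive charge. The forecaster expected some help for the departing bromide from polarized hydrogens nearby, and it thought the polarizable benzyl ring and enone would add a little more. The forecaster inferred one figure for the barrier from all this. It expected C4-Br8 to be greatly stretched at the transition state, and it expected N2-C4 to be fairly short there.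

What the calculation holds comes next. The origin of structures and energies is OrbMol v2 (a neural network potential). Values are gas-phase electronic energy, counted from the starting minimum, if nothing else is said. The barrier is the first question. The computation yields a barrier that comes to 29.1 kcal/mol. The blind guess of 24.0 kcal/mol for the barrier was 5.1 kcal/mol too low. Beside it stands a reaction energy that comes to 5.4 kcal/mol between the path's two minima, the products lying together as an ion pair. The path began from a single initial conformer.

The geometry comes after the energies, and the new bond is N2-C4. The product has N2-C4 at 1.53 Å at the end of the path. The computed saddle point shows N2-C4 measuring 2.01 Å at the transition state. The forecast of 2.08 Å for N2-C4 came out 0.07 Å too long. GFN2-xTB gave the bond orders, of Wiberg's kind. That same structure carries a bond order of 0.35 for N2-C4 at the saddle and a bond order of 0.51 for C4-Br8. The remaining bond to examine is C4-Br8, which breaks. The reactant has a C4-Br8 separation of 1.95 Å at the start of the path, and the saddle point has a C4-Br8 distance of 2.56 Å in the transition structure. The guess of 2.60 Å for C4-Br8 came out 0.04 Å too long. The potential aims to copy ωB97M-V in def2-TZVPD. The uphill reaction energy belongs to the gas phase. A polar solvent stabilises the ammonium and bromide ions, and there such a ring closure runs downhill.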